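What the forecaster could see in this case was limited to the structures, the bonds that change, the level, the medium and the question put to it; what it could not see was any number from the calculation. The step is `[CH2:8]=[NH+:5][CH2-:9].c1cc([C:4]#[CH:3])co1>>c1cc([C:4]2=[CH:3][CH2:8][NH:5][CH2:9]2)co1`. The step drawn here, read from left to right, is a 1,3-dipolar cycloaddition of an azomethine ylide to an alkyne. Partner A is `[CH2:8]=[NH+:5][CH2-:9]`, which bears N5, C8 and C9, and partner B is `[CH:3]#[C:4]c1ccoc1`, which bears C3 and C4. In the drawing of partner A, N5 stands between the two carbons C8 and C9. In partner B the triple bond joins the terminal carbon C3 to C4, which carries the furan ring. Two bonds form, C8-C3 and C9-C4, and the atoms C3, C4, C9, N5 and C8 end up in a five-membered ring. C3-C4 is drawn as a double bond in the product, and C8-N5 drops from a double to a single bond.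

The forecaster reasoned that the small unsubstituted partner A would have high-lying frontier orbitals and would act as a strong nucleophile. It reasoned that the furan ring conjugated to C4 would lower the accepting orbital of partner B. The forecaster reasoned that the twisting of partner A and the lost pi bonding of the alkyne would be balanced by strong early bonding, and it judged the height of the barrier from that balance. The forecaster concluded that an exothermic step with a low barrier should have an early transition state. It expected both forming bonds to stay long against their final single-bond lengths. The forecaster argued that attack at the terminal carbon C3 would be the easiest, and that the furan ring would delocalise the character developing on C4. The forecaster inferred that C8-C3 should be the more advanced bond, and that C9-C4 should stay the longer of the two.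

Geometry is the place to begin. The optimised structure has a C8-C3 distance of 2.44 Å at the transition state; the forecast of 2.22 Å for C8-C3 proved 0.22 Å too short. For the other forming bond the same structure has a C9-C4 distance of 2.59 Å; the forecast of 2.42 Å for C9-C4 proved 0.17 Å too short. In the product the new bonds reach a C8-C3 distance of 1.51 Å at the product end of the path and a C9-C4 distance of 1.52 Å.

Distances are one measure of progress and bond orders another; by bond order is meant the Wiberg bond order in the IAO basis, by charge the IAO charge, at B3LYP-D3(BJ)/def2-SVP. The calculation finds a bond order of 0.23 for C8-C3 at the transition state and a bond order of 0.17 for C9-C4. Within the partners the same structure shows a bond order of 1.34 for C8-N5, a bond order of 2.60 for C3-C4 and a bond order of 1.38 for N5-C9. Along the path the bonds change in one stage. In terms of the whole path, C8-C3 has made 21% of its change in bond order at the transition state, and C9-C4 has made 16% of its change in bond order. On average the two forming bonds stand at 19% of their change in bond order, with a synchronicity of 0.87 at the transition state. As for where the saddle point lies on the path, the blind forecast that the transition state would be early holds: the transition state is early.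

Electrons also move between the two partners. At the same point, partner A has given up 0.15 e of charge at the transition state, and partner B has taken up 0.15 e of charge at the transition state. In the frontier orbitals of the two partners, the gap from the HOMO of partner A to the LUMO of partner B at B3LYP-D3(BJ)/def2-SVP, 3.8 eV, is smaller than the gap from the HOMO of partner B to the LUMO of partner A at B3LYP-D3(BJ)/def2-SVP, 6.5 eV.

What remains is the energy. The level is M06-2X/def2-TZVP//B3LYP-D3(BJ)/def2-SVP in the gas phase, the energies are given in electronic energy and a barrier is counted from the complex of the two partners, unless something else is named. Over the whole step the calculation arrives at a reaction energy that comes to -79.7 kcal/mol between the minima at the two ends of the path, in electronic energy at M06-2X/def2-TZVP//B3LYP-D3(BJ)/def2-SVP in the gas phase. The climb to the saddle point is the last question. The barrier in electronic energy above the complex of the two partners in the gas phase, always with the saddle point and the minima on both sides as optimised at B3LYP-D3(BJ)/def2-SVP, comes to 3.6 kcal/mol at B3LYP-D3(BJ)/def2-SVP, 3.5 kcal/mol at M06-2X/6-31G(d), 2.9 kcal/mol at PBE0-D3(BJ)/def2-TZVP, 4.8 kcal/mol at ωB97X-D/def2-SVP and 4.9 kcal/mol at M06-2X/def2-TZVP. The blind forecast of 10.0 kcal/mol for the barrier in electronic energy above the complex of the two partners at M06-2X/def2-TZVP//B3LYP-D3(BJ)/def2-SVP in the gas phase proved 5.1 kcal/mol too high.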